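Let us start with what you can see on the drawing, before anyone talks about energy. Here is the reaction, with its reacting atoms numbered: `C[C@H]1O[CH2:4][C@H:7]1[OH:8]>>C[C@@H](O[CH3:4])[CH:7]=[O:8]`. On the left you have a four-membered ring of three carbons and one oxygen. C4 is a methylene carbon, bonded to the ring oxygen and to C7. C7 carries the hydroxyl group, which is O8 with its hydrogen H8, and the other ring neighbour of C7 is the carbon that bears the methyl group. That carbon is bonded to the ring oxygen as well. Trace the bonds and you get from H8 to C4 by way of O8 and C7.

What does the right-hand side tell you? The ring is gone. C4 now carries a third hydrogen, the former H8, so it has become the methyl group of a methyl ether, still bonded to the same oxygen. C7 keeps its link to the methyl-bearing carbon and has become an aldehyde carbon, with O8 as its carbonyl oxygen.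

Which bonds must change, then? C4-H8 forms, O8-H8 breaks and C4-C7 breaks, while C7-O8 rises to a double bond. The methyl group on the ring and the ring oxygen appear nowhere on that list. At the transition state, C4, C7, O8 and H8 form a ring of four atoms.

What would you expect from these structures alone? The forecaster reasoned that the path should start with the stretching of C4-C7. It thought this would be the cheapest distortion, and that it would build the electron deficiency at C4 that H8 must satisfy. Only once that bond was largely broken should H8 move. The forecaster expected O8-H8 to loosen before C4-H8 was properly made, since C4 would start far from H8. The forecaster pictured a sequential motion in two stages, with the single transition state central overall. The forecaster guessed a figure for the barrier from the four-centre hydrogen shift coupled to carbon-carbon cleavage.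

Now let us walk the path, and fix our terms as we set out. The level is B3LYP-D3(BJ)/def2-SVP in the gas phase and the energies are given in electronic energy, unless something else is named; a barrier is counted from the minimum at the reactant end of the path. By bond order is meant the Wiberg bond order in the IAO basis, by charge the IAO charge.

Where along the path is the summit? The transition state lies at 35% of the stretch of the path in which the bonds change. And how high is it? Here the calculation finds a 79.4 kcal/mol barrier in electronic energy above the minimum at the reactant end of the path at B3LYP-D3(BJ)/def2-SVP in the gas phase. Beside it stands an 81.3 kcal/mol barrier in electronic energy above the minimum at the reactant end of the path at ωB97M-V/def2-TZVP//B3LYP-D3(BJ)/def2-SVP in the gas phase. The figure for the climb: the blind forecast of 52.0 kcal/mol for the barrier in electronic energy above the minimum at the reactant end of the path at B3LYP-D3(BJ)/def2-SVP in the gas phase lies 27.4 kcal/mol under the calculated value. The blind forecast that the transition state would be central holds: judged by how far the bond changes have come, the transition state is central.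

Do the bonds change together or one after the other? Take the three bonds in turn. O8-H8 reaches half of its change at 27% of the stretch of the path in which the bonds change, C4-C7 reaches half of its change at 35% of that stretch, and C4-H8 reaches half of its change at 49% of that stretch. The guess that H8 would move only once C4-C7 was largely broken does not hold: O8-H8 gets halfway before C4-C7 does. And at the summit itself? At the transition state, O8-H8 is further along than C4-H8, and at the transition state, C4-H8 is less advanced than C4-C7. As for the two bonds of the migrating hydrogen, the blind forecast that O8-H8 would change before C4-H8 along the path has the numbers leaning in its favour: they put O8-H8 ahead, though not by enough on every measure for a firm call. The forecast that the path would run in two stages does not hold: the path runs in one stage.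

What do C4-H8, O8-H8 and C4-C7 look like on the way down from the summit? 50% into the stretch of the path in which the bonds change, the electronic energy at B3LYP-D3(BJ)/def2-SVP in the gas phase stands at 68.5 kcal/mol above the minimum at the reactant end of the path; C4-H8 is 1.25 Å long (bond order 0.49), O8-H8 is 1.55 Å long (0.04), C4-C7 is 1.93 Å long (0.25). Stay with the same three bonds, and with the energy, further on. 92% into that stretch the energy stands at 28.7 kcal/mol; C4-H8 is 1.08 Å long (bond order 0.82), O8-H8 is 1.87 Å long (0.00), C4-C7 is 2.14 Å long (0.06). At 92% of that stretch the path is not yet at its end: the energy there lies 39.2 kcal/mol above the minimum at the product end of the path. Overall, the calculation gives a reaction energy of -10.5 kcal/mol in electronic energy between the minima at the two ends of the path at B3LYP-D3(BJ)/def2-SVP in the gas phase.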